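In `c1ccc([C@H:2]2[CH:3]=[CH:7][CH:6]=[CH:8]2)nc1` the carbon C2 belongs to a five-membered ring and carries two things besides its ring neighbours: the hydrogen H2 and a pyridyl group, attached through the ring carbon next to the nitrogen. The neighbours of C2 in the ring are C3 and C8, each drawn with a double bond to the next atom, C3 to C7 and C8 to C6, while C7 and C6 are joined by a single bond.

What has to change to reach `c1ccc([C:2]2=[CH:3][CH:7]=[CH:6][CH2:8]2)nc1`? The hydrogen moves to the adjacent carbon. H2-C2 breaks and H2-C8 forms. The double bonds are redrawn around the ring. C2-C3 rises to a double bond and C7-C6 rises to a double bond, whereas C3-C7 drops to a single bond and C6-C8 drops to a single bond. In the product the pyridyl group stands on a doubly bonded carbon, and C8 is now the saturated ring atom.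

Where do the structures come from? The saddle point of this hydrogen shift and the minima on both sides of it were optimised at B3LYP-D3(BJ)/def2-SVP in the gas phase. The other levels were then applied as single points on those geometries.

How high is the barrier, and what number does each level attach to it? A convention is needed before any energy is named: energies are given in electronic energy at B3LYP-D3(BJ)/def2-SVP in the gas phase, unless something else is named, and a barrier is counted from the reactant at its lowest located minimum.

For the barrier, on the geometries optimised at B3LYP-D3(BJ)/def2-SVP, the saddle point's and those of the minima on both sides, the barrier in electronic energy above the reactant at its lowest located minimum in the gas phase comes to 21.1 kcal/mol at B3LYP-D3(BJ)/def2-SVP, 24.0 kcal/mol at B3LYP-D3(BJ)/6-31G(d) and 22.4 kcal/mol at M06-2X/6-31G(d).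

What does the step give back once H2 has arrived at C8? At the geometry's own level the computed result is a reaction energy of -8.2 kcal/mol in electronic energy between the separate, relaxed molecules of the two sides at B3LYP-D3(BJ)/def2-SVP in the gas phase. With the other basis set the single points yield a reaction energy of -8.1 kcal/mol in electronic energy between the separate, relaxed molecules of the two sides at B3LYP-D3(BJ)/6-31G(d)//B3LYP-D3(BJ)/def2-SVP in the gas phase. The third level leads to a reaction energy of -6.9 kcal/mol in electronic energy between the separate, relaxed molecules of the two sides at M06-2X/6-31G(d)//B3LYP-D3(BJ)/def2-SVP in the gas phase.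

How far does each barrier stand from that of the geometry's own level? For the hydrogen shift from C2 to C8, going from B3LYP-D3(BJ)/def2-SVP to B3LYP-D3(BJ)/6-31G(d)//B3LYP-D3(BJ)/def2-SVP, in electronic energy in the gas phase, raises the barrier, counted from the reactant at its lowest located minimum, by 2.9 kcal/mol. For the same saddle point, going from B3LYP-D3(BJ)/def2-SVP to M06-2X/6-31G(d)//B3LYP-D3(BJ)/def2-SVP, in electronic energy in the gas phase, raises the barrier, counted from the reactant at its lowest located minimum, by 1.2 kcal/mol.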